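Bonds to make in `Br[C:3]#[N+:7][O-:9].C/[CH:5]=[N:2]/C>>C[C@@H:5]1[O:9][N:7]=[C:3](Br)[N:2]1C`: C3-N2 and O9-C5.

The step drawn here, read from left to right, is a 1,3-dipolar cycloaddition of a nitrile oxide to an imine.

Two bonds form, and none breaks as drawn. C3-N7 is a triple bond on the left of the arrow and a double bond on the right, and N2-C5 drops to a single bond.

The first molecule, `Br[C:3]#[N+:7][O-:9]`, is a chain of three reacting atoms, C3, N7 and O9, with a bromine at the carbon end. C3 carries the bromine and the triple bond to N7, and nothing else. N7 carries the formal plus charge, and O9, bonded to N7, carries the formal minus charge.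

The second molecule, `C/[CH:5]=[N:2]/C`, is the imine. Its double bond joins C5 to N2. C5 carries a methyl group and a hydrogen, and N2 carries a methyl group.

Matching the ends: C3, the carbon end of the first molecule, pairs with N2, the imine nitrogen. O9, the oxygen end, pairs with C5, the imine carbon.

What is new in `C[C@@H:5]1[O:9][N:7]=[C:3](Br)[N:2]1C` is a neutral ring of five atoms, running C5, O9, N7, C3, N2. The formal charges on N7 and O9 are gone. C3 now bears the bromine, N2 and a double bond to N7. N2 bears its methyl group, C3 and C5. C5 is now a stereocentre, drawn as one configuration, with its methyl group, its hydrogen, O9 and N2.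

The geometries come from B3LYP-D3(BJ)/def2-SVP; the barriers, electronic energies in the gas phase, count from the separated molecules.

+4.2 kcal/mol: by so much this step's barrier moves from B3LYP-D3(BJ)/def2-SVP, 4.6 kcal/mol, to ωB97M-V/def2-TZVP, 8.8 kcal/mol.

Its class, 57 steps computed alike, has a median of +4.3 kcal/mol for that change, with eight of ten from +3.4 kcal/mol to +5.4 kcal/mol: this step lies inside that span.

In eight of ten or more of these steps the class's median, added to the barrier at B3LYP-D3(BJ)/def2-SVP, gave the barrier at ωB97M-V/def2-TZVP to within 1.1 kcal/mol: on a next step of the class computed alike allow for that much.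

On this step itself 4.6 kcal/mol with the median added gives 8.9 kcal/mol, 0.1 kcal/mol from the 8.8 kcal/mol at ωB97M-V/def2-TZVP: within that allowance; taken as it is, the barrier at B3LYP-D3(BJ)/def2-SVP misses that at ωB97M-V/def2-TZVP by 4.2 kcal/mol; this step is one of the 57 steps counted.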